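`COC(OC)[C:5]([N-:2][N+:9]#[C:6]C)=[O:8]`

Two groups flank the reacting atoms as drawn: a methyl group on C6 and, on C5, a carbon that bears one hydrogen and two methoxy groups. The step as drawn is `COC(OC)[C:5]([N-:2][N+:9]#[C:6]C)=[O:8]>>COC(OC)[c:5]1[n:2][n:9][c:6](C)[o:8]1`. The step drawn here, read from left to right, is a ring closure of an N-acyl nitrile imine to a 1,3,4-oxadiazole.

The reactant `C[C:6]#[N+:9][N-:2][C:5](=[O:8])C(OC)OC` is an open chain with no ring. Its reacting part is a run of five atoms: O8, C5, N2, N9 and C6. C5 holds O8 by a double bond and is joined to N2 by a single bond. N2 bears a formal negative charge and is singly bonded to N9, which bears a formal positive charge. N9 is triply bonded to C6, the carbon that holds the methyl group. The two formal charges therefore sit on neighbouring nitrogens, and the molecule as a whole is neutral. O8 and C6 stand at the two ends of the run and share no bond in the reactant.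

One new bond is needed: C6-O8 forms and joins those two ends. No bond breaks as drawn. Three bonds change order. C5-O8 drops to a single bond. N2-C5 rises to a double bond. C6-N9 drops from a triple bond to a double bond. The nitrogen-nitrogen bond is single on both sides, and the bonds from C5 and C6 to their substituents take no part in the change. The product `COC(OC)[c:5]1[n:2][n:9][c:6](C)[o:8]1` is a five-membered ring closed by the new bond C6-O8, with oxygen as its one ring heteroatom besides the two nitrogens and with no formal charge on any atom.

Counted from the reactant at its lowest located minimum; in this class one molecule passes through the saddle point; all at B3LYP-D3(BJ)/def2-SVP, geometries and harmonic frequencies too, as an ideal gas at 298.15 K and 1 atm. Added here are the changes in zero-point energy and thermal enthalpy and the entropy term, which is minus the temperature times the change in entropy. The barrier goes from 6.2 kcal/mol in electronic energy to 8.9 kcal/mol in free energy: by +2.7 kcal/mol. By itself the entropy term is +3.8 kcal/mol: on one molecule's way to the saddle point, translation and nearly all rotation stay as they were. Four in five of 97 counted reactions of the class show a correction from +0.4 kcal/mol to +1.4 kcal/mol, median +0.8 kcal/mol; here it lies over that range. Adding 0.8 kcal/mol to the electronic barrier of each of these reactions gave the one in free energy to within 0.6 kcal/mol in at least four cases in five: the margin to keep. Here: 6.2 kcal/mol plus 0.8 kcal/mol makes 7.0 kcal/mol, against 8.9 kcal/mol computed: 1.9 kcal/mol apart, outside the margin.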